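A student asks: when people quote the barrier of this step, which number do they mean?

Start with the drawing, `F[C:6](=[CH2:5])[CH:9]=[O:4].CCO[C:3](C)=[CH2:8]>>CCO[C@@:3]1(C)[O:4][CH:9]=[C:6](F)[CH2:5][CH2:8]1`. A fluorine sits on C6, which is bonded to the methylene end C5 and to the aldehyde carbon C9, and C9 carries the oxygen O4. In the other partner, C3 bears an ethoxy group and a methyl group, and its double bond runs to the methylene end C8. C5-C8 forms between the two methylene ends. O4-C3 forms between the aldehyde oxygen and the carbon with the ethoxy group. C6-C9 rises to a double bond. C9-O4 drops to a single bond, C5-C6 drops to a single bond, and C8-C3 drops to a single bond. The product holds a six-membered ring.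

As drawn, from left to right, this step is a hetero-Diels-Alder reaction of a heterodiene with an alkene.

The forecaster reasoned that the fluorine and the carbonyl would make the aldehyde partner the acceptor. The ethoxy group should make the other partner the donor by pushing density onto C8. The forecaster concluded that such a polar step should have a low barrier. The forecaster expected a clearly exothermic reaction, with two pi bonds traded for two sigma bonds. It reasoned that the strong carbonyl pi bond would make the gain smaller than in all-carbon cases.

Now for numbers, and first the convention: the level is ωB97M-V/def2-TZVP//B3LYP-D3(BJ)/def2-SVP in the gas phase, the energies are given in electronic energy and a barrier is counted from the separated molecules, unless something else is named. The saddle point of this step carries a 20.4 kcal/mol barrier at ωB97M-V/def2-TZVP//B3LYP-D3(BJ)/def2-SVP in the gas phase, in electronic energy, above the separated molecules. Concerning the height of that climb, the blind forecast of 13.0 kcal/mol for the barrier in electronic energy above the separated molecules at ωB97M-V/def2-TZVP//B3LYP-D3(BJ)/def2-SVP in the gas phase turned out 7.4 kcal/mol too low.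

That is one answer among several, and the kind of energy comes first. Zero-point energy is the vibrational energy that a molecule keeps even at the bottom of its well. Including it brings a 22.1 kcal/mol barrier at ωB97M-V/def2-TZVP//B3LYP-D3(BJ)/def2-SVP in the gas phase, in electronic energy with zero-point energy, above the separated molecules. Next comes a 21.5 kcal/mol barrier at ωB97M-V/def2-TZVP//B3LYP-D3(BJ)/def2-SVP in the gas phase, in enthalpy, above the separated molecules. The harmonic free energy gives a 34.9 kcal/mol barrier at ωB97M-V/def2-TZVP//B3LYP-D3(BJ)/def2-SVP in the gas phase, in free energy (harmonic, 1 atm), above the separated molecules. Treating the low modes after Grimme gives a 35.5 kcal/mol barrier at ωB97M-V/def2-TZVP//B3LYP-D3(BJ)/def2-SVP in the gas phase, in free energy (low modes after Grimme, 1 atm), above the separated molecules. Changing the standard state as well leaves a 33.6 kcal/mol barrier at ωB97M-V/def2-TZVP//B3LYP-D3(BJ)/def2-SVP in the gas phase, in free energy (low modes after Grimme, 1 M), above the separated molecules.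

Your question has one more part: where does the count start? The partners can begin as separated molecules or as the complex that they form. From that complex, the calculation finds a 21.2 kcal/mol barrier at ωB97M-V/def2-TZVP//B3LYP-D3(BJ)/def2-SVP in the gas phase, in electronic energy, above the complex of the two partners. The free energy from the same complex comes to a 23.9 kcal/mol barrier at ωB97M-V/def2-TZVP//B3LYP-D3(BJ)/def2-SVP in the gas phase, in free energy (low modes after Grimme, 1 atm), above the complex of the two partners.

What remains is where the step leads. The path ends with a -30.0 kcal/mol reaction energy at ωB97M-V/def2-TZVP//B3LYP-D3(BJ)/def2-SVP in the gas phase, in electronic energy, between the minima at the two ends of the path. The geometry method shows a -27.0 kcal/mol reaction energy at B3LYP-D3(BJ)/def2-SVP in the gas phase, in electronic energy, between the minima at the two ends of the path. The step also has a -33.4 kcal/mol reaction energy at ωB97M-V/def2-TZVP//B3LYP-D3(BJ)/def2-SVP in the gas phase, in electronic energy, between the separate, relaxed molecules of the two sides. The blind forecast of -26.0 kcal/mol for the reaction energy in electronic energy between the separate, relaxed molecules of the two sides at ωB97M-V/def2-TZVP//B3LYP-D3(BJ)/def2-SVP in the gas phase turned out 7.4 kcal/mol too high.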